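At the reactant end of the path, before any bond has started to change, two molecules are present: the nitrone `COC(=O)C[N+:7](=[CH2:3])[O-:4]` and the alkene `C/[CH:8]=[CH:2]\C(F)(F)F`. The step as a whole is drawn as `COC(=O)C[N+:7](=[CH2:3])[O-:4].C/[CH:8]=[CH:2]\C(F)(F)F>>COC(=O)C[N:7]1[CH2:3][C@@H:8](C)[C@@H:2](C(F)(F)F)[O:4]1`.

As drawn, from left to right, this step is a 1,3-dipolar cycloaddition of a nitrone to an alkene.

In the nitrone, C3 is a methylene end, double-bonded to N7, which carries the formal positive charge; N7 also holds O4, with the formal negative charge, and a methylene group that leads to the ester group. In the alkene, C8 bears a methyl group and C2 a trifluoromethyl group, and C8 and C2 are joined by a double bond.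

The drawing fixes what has to happen. C3-C8 forms and O4-C2 forms, so a ring closes. The new ring in the product `COC(=O)C[N:7]1[CH2:3][C@@H:8](C)[C@@H:2](C(F)(F)F)[O:4]1` consists of five atoms: N7, C3, C8, C2 and O4. C3-N7 drops to a single bond, and C8-C2 drops to a single bond. Both C8 and C2 are drawn with a defined configuration in the product. At the transition state the reacting atoms form a ring of five atoms, and its shape is endo, with the methyl group as the reference.

Two conventions are needed before any number. Energies are given in electronic energy at B3LYP-D3(BJ)/def2-SVP in the gas phase and a barrier is counted from the complex of the two partners, unless something else is named. The charges are IAO charges and the bond orders are of Wiberg's kind, in the IAO basis.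

Along the path, the pair to look at is C3-C8 and O4-C2. In the calculation, 24% into the stretch of the path in which the bonds change, the electronic energy at B3LYP-D3(BJ)/def2-SVP in the gas phase stands at 8.4 kcal/mol above the complex of the two partners; C3-C8 is 2.47 Å long (bond order 0.14), O4-C2 is 2.37 Å long (0.12).

Where does the transition state lie? 48% of the stretch of the path in which the bonds change lies before the transition state. How far have the two forming bonds changed there? The two forming bonds have made 37% of their change in bond order at the transition state, on average: by that measure (under 40% early, over 60% late) it is early; where it lies on the way, in per cent of the stretch, is another measure. How high does the path stand at that point? The calculation gives the step a barrier that comes to 12.5 kcal/mol above the complex of the two partners, in electronic energy at B3LYP-D3(BJ)/def2-SVP in the gas phase. Beside it stands a barrier that comes to 15.8 kcal/mol above the complex of the two partners, in electronic energy at ωB97M-V/def2-TZVP//B3LYP-D3(BJ)/def2-SVP in the gas phase.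

Along the path the bonds change in one stage. Beyond the transition state, the bonds to look at are again C3-C8 and O4-C2. 74% into the stretch of the path in which the bonds change, the electronic energy at B3LYP-D3(BJ)/def2-SVP in the gas phase stands at 2.4 kcal/mol above the complex of the two partners; C3-C8 is 1.77 Å long (bond order 0.80), O4-C2 is 1.91 Å long (0.62). From the point at 74% of that stretch the energy has 26.7 kcal/mol yet to fall to the minimum at the product end of the path. The step has a reaction energy that comes to -24.3 kcal/mol between the minima at the two ends of the path, in electronic energy at B3LYP-D3(BJ)/def2-SVP in the gas phase.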